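Which bonds have to be made and broken in `O=c1o[cH:8][cH:7][cH:4][c:6]1C(F)(F)F.CO[C:9]#[C:1]C>>CO[C:9]1=[C:1](C)[C@@H:8]2OC(=O)[C@@:6]1(C(F)(F)F)[CH:4]=[CH:7]2`?

The step drawn here, read from left to right, is a Diels-Alder reaction of a 2-pyrone with an alkyne.

Two bonds have to be made, C6-C9 and C8-C1, and each of them joins one molecule to the other. No bond is broken outright; the remaining changes are changes of bond order. Written with localised double bonds, the ring of the pyrone has C7-C8 and C6-C4 as its two carbon-carbon double bonds, and each of these drops to a single bond. C4-C7 rises to a double bond. C9-C1, the triple bond of the alkyne, becomes a double bond.

Now the molecules. On the left stands `O=c1o[cH:8][cH:7][cH:4][c:6]1C(F)(F)F`, the pyrone, a six-membered ring of five carbons and one oxygen, with a carbonyl group in the ring next to that oxygen. Its partner is `C[C:1]#[C:9]OC`, the alkyne. On the right stands `CO[C:9]1=[C:1](C)[C@H:8]2[CH:7]=[CH:4][C@:6]1(C(F)(F)F)C(=O)O2`, a single bicyclic lactone. C6 and C8 are its two bridgehead carbons, linked by three bridges of two atoms each: the lactone unit, C4-C7 and C9-C1. Both bridgeheads are drawn as stereocentres.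

At the reacting atoms, C6 carries the trifluoromethyl group, and C8 is the carbon bonded to the ring oxygen. On the alkyne, C9 carries the methoxy group and C1 carries the methyl group. The drawing therefore pairs the trifluoromethyl-bearing carbon with the methoxy-bearing carbon, and the oxygen-bearing carbon with the methyl-bearing carbon.

In this class two molecules become one; everything here is at B3LYP-D3(BJ)/def2-SVP in the gas phase, the geometries and harmonic frequencies too; the two reaction energies told here are taken between the separate, relaxed molecules of the two sides, as the product side's energy less the reactant side's. This step's reaction energy: -41.8 kcal/mol in electronic energy, -38.3 kcal/mol with zero-point energy; the correction is +3.5 kcal/mol. Zero-point energy is what vibrations hold even at absolute zero; one molecule made from two has more vibrations than the two had together. Leaving the class aside and counting all 22,029 computed steps in which two molecules become one, none larger than 28 non-hydrogen atoms, the correction has a median of +4.5 kcal/mol, and four in five lie between +3.4 kcal/mol and +5.6 kcal/mol; so a step of no known class is estimated by its electronic reaction energy plus 4.5 kcal/mol, with 1.1 kcal/mol as the margin. That margin comes from the classes counted, most of them cycloadditions, and holds less often outside them. The 389 steps counted for this class have their median correction at +4.1 kcal/mol, and four in five of the corrections lie between +3.7 kcal/mol and +4.6 kcal/mol; the step told here stands under that range. The class's rule gives a further step's reaction energy with zero-point energy as its electronic reaction energy plus 4.1 kcal/mol, give or take 0.5 kcal/mol, as far as that range reaches from the median; neither margin says how accurate a reaction energy is at this level: each measures the spread of the correction. This step by the coarser rule: -37.3 kcal/mol, against -38.3 kcal/mol from the calculation, a gap of 1.0 kcal/mol, inside that rule's margin of 1.1 kcal/mol. The class's rule on this step: -41.8 kcal/mol plus 4.1 kcal/mol gives -37.7 kcal/mol, 0.6 kcal/mol from the computed -38.3 kcal/mol, outside the class's margin of 0.5 kcal/mol; on this step the class's rule is the closer of the two.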